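Formic acid, `[O:7]=[CH:3]O`, carries a hydroxyl group on C3, and C3 is double-bonded to O7. In the alcohol `CC(C)[CH2:5][OH:1]`, C5 bears the isopropyl group and two hydrogens, one of them H5, and is joined to O1, which carries H1. The two hydrogens that travel sit on neighbouring atoms of the alcohol, and the atoms that receive them, C3 and O7, are neighbours in the acid. H5 passes from C5 to C3, and H1 passes from O1 to O7. So C3-H5 and O7-H1 form, while C5-H5 and O1-H1 break, all in the same step. C5-O1 rises to a double bond and C3-O7 drops to a single bond. The products are `O[CH2:3][OH:7]`, with two hydroxyl groups on C3, and the aldehyde `CC(C)[CH:5]=[O:1]`. At the saddle point, the reacting atoms C3, O7, H1, O1, C5 and H5 form a ring of six atoms.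

The saddle point and the minima on both sides were optimised at B3LYP-D3(BJ)/def2-SVP; each further level is a single point on those geometries. How high is the barrier, what separates the two sides, and how far do these numbers differ from level to level? Barriers are counted from the separated molecules; unless something else is named they are given in electronic energy, in the gas phase, at B3LYP-D3(BJ)/def2-SVP. On this basis the step has a 30.5 kcal/mol barrier in electronic energy above the separated molecules at B3LYP-D3(BJ)/def2-SVP in the gas phase. Between its two sides the calculation finds a 15.6 kcal/mol reaction energy in electronic energy between the separate, relaxed molecules of the two sides at B3LYP-D3(BJ)/def2-SVP in the gas phase.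

The next level to take keeps the same basis set. It yields a 34.3 kcal/mol barrier in electronic energy above the separated molecules at B3LYP/def2-SVP//B3LYP-D3(BJ)/def2-SVP in the gas phase. For the two sides of the step there is a 15.2 kcal/mol reaction energy in electronic energy between the separate, relaxed molecules of the two sides at B3LYP/def2-SVP//B3LYP-D3(BJ)/def2-SVP in the gas phase. Set against B3LYP-D3(BJ)/def2-SVP, B3LYP/def2-SVP//B3LYP-D3(BJ)/def2-SVP raises the barrier, counted from the separated molecules, by 3.8 kcal/mol, both in electronic energy in the gas phase.

Two levels with another basis set remain. The first of these yields a 36.9 kcal/mol barrier in electronic energy above the separated molecules at M06-2X/def2-TZVP//B3LYP-D3(BJ)/def2-SVP in the gas phase. Across the step it gives a 13.8 kcal/mol reaction energy in electronic energy between the separate, relaxed molecules of the two sides at M06-2X/def2-TZVP//B3LYP-D3(BJ)/def2-SVP in the gas phase. Set against B3LYP-D3(BJ)/def2-SVP, M06-2X/def2-TZVP//B3LYP-D3(BJ)/def2-SVP raises the barrier, counted from the separated molecules, by 6.4 kcal/mol, both in electronic energy in the gas phase. The last level yields a 38.3 kcal/mol barrier in electronic energy above the separated molecules at ωB97M-V/def2-TZVP//B3LYP-D3(BJ)/def2-SVP in the gas phase. Across the step it gives a 14.3 kcal/mol reaction energy in electronic energy between the separate, relaxed molecules of the two sides at ωB97M-V/def2-TZVP//B3LYP-D3(BJ)/def2-SVP in the gas phase. Set against B3LYP-D3(BJ)/def2-SVP, ωB97M-V/def2-TZVP//B3LYP-D3(BJ)/def2-SVP raises the barrier, counted from the separated molecules, by 7.8 kcal/mol, both in electronic energy in the gas phase.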